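`[CH:1]#[N+:3][NH-:2].CC(=O)OC[C:5]1=[CH:6]CCCC1>>CC(=O)OC[C@@:5]12CCCC[C@@H:6]1[NH:2][N:3]=[CH:1]2`

`[CH:1]#[N+:3][NH-:2].CCC[C:5]1=[CH:6]CCCC1>>CCC[C@:5]12CCCC[C@H:6]1[NH:2][N:3]=[CH:1]2`

Read from left to right, both reactions drawn here are of one class: each is a 1,3-dipolar cycloaddition of a nitrile imine to an alkene.

One group separates the two structures: the acetoxymethyl member carries an acetoxymethyl group on C5, where the propyl member carries a propyl group. The rest of the two drawings is identical. The nitrile imine is the same molecule in each: C1 bears one hydrogen and is triple-bonded to N3, which carries the positive charge, and N2 bears one hydrogen and the negative charge. Its partner in each member is a cyclohexene with the ring double bond between C5 and C6; C5 has no hydrogen and C6 has one. In the acetoxymethyl group, a methylene joins C5 to the ester oxygen of an acetate. In the propyl group, a straight chain of three carbons hangs from C5. Two bonds form: C1-C5 and N2-C6. C5-C6 drops to a single bond, and C1-N3, drawn triple in the nitrile imine, is drawn double in the product. The changed group sits directly on a reacting atom, C5, the carbon that takes the new bond to C1. Each product has a five-membered ring of C1, N3, N2, C6 and C5, fused to the six-membered carbon ring along C5-C6, with the changed group on the ring-fusion carbon C5.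

A gap is called only where it is larger than 1.0 kcal/mol; the geometries come from the gas phase for both media; the barriers are given in electronic energy, all of them at B3LYP-D3(BJ)/def2-SVP; both members' barriers are counted from the separated molecules. In the gas phase, the acetoxymethyl member has a barrier of 5.9 kcal/mol and the propyl member one of 7.8 kcal/mol; between the two lies a gap of 1.9 kcal/mol, the acetoxymethyl member being the lower. The acetoxymethyl member's barrier stands at 8.9 kcal/mol and the propyl member's at 10.6 kcal/mol in a conductor-like polarizable continuum model of acetonitrile, a gap of 1.7 kcal/mol with the acetoxymethyl member as the lower. With the change of medium the acetoxymethyl member's barrier moves by +3.0 kcal/mol and the propyl member's by +2.8 kcal/mol; the gap, the propyl member's barrier less the acetoxymethyl member's, goes from +1.9 kcal/mol to +1.7 kcal/mol: a move of 0.2 kcal/mol. Across 51 counted pairs of 66 reactions in this class, the same change of medium moves a barrier by 2.4 kcal/mol in the median and a pair's gap by 0.5 kcal/mol, sizes without sign; eight of ten gaps move by 1.0 kcal/mol or less; where the gap is called in the gas phase, in 34 pairs, the order holds in the conductor-like model of acetonitrile in 31, turns in none and is too close to call in 3; the class's count takes in this pair too. Should a further pair of this class come up, the gap in the conductor-like model of acetonitrile is usually found within 1.0 kcal/mol of the gap in the gas phase; against a gap's 0.5 kcal/mol, a barrier's own median move is 2.4 kcal/mol: twice as much or more; these numbers leave aside how near the continuum model comes to the truth. For this pair the gap's move is 0.2 kcal/mol: within the 1.0 kcal/mol that covers eight cases of ten; the order of the two holds, with the acetoxymethyl member the lower in the gas phase as in the conductor-like model of acetonitrile.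

How often such an estimate holds was counted on some computed cases of the class; for further cases it may hold less often.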